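Notes to self, the step to keep in front of me: `CC(=O)N(C)[C@@]1(C)C[C@:7]2(C)[N:3]=[N:9][C@H:6]1[N:4]=[N:2]2>>CC(=O)N(C)[C@@]1(C)C[C:7](C)=[N:3][N:9]=[CH:6]1.[N:4]#[N:2]`.

The forecaster's first thought on seeing the structures was that the two bridgeheads C7 and C6 should behave differently.

Reading the drawing slowly: the reactant is a cage with C7 and C6 as bridgeheads and three two-atom bridges between them. One bridge is N3 and N9, joined by a double bond. A second is N2 and N4, also joined by a double bond. The third is a methylene group plus the quaternary carbon that bears a methyl group and the amide nitrogen. C7 carries a methyl group, and C6 carries a hydrogen.

As drawn, from left to right, this step is a retro-Diels-Alder loss of dinitrogen from the bicyclic adduct of an azine and an alkene.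

The right side shows dinitrogen and a six-membered ring with two carbon-nitrogen double bonds. C7-N2 breaks and N4-C6 breaks. N2-N4 ends as the triple bond of dinitrogen, C7-N3 and C6-N9 each rise to a double bond, and N9-N3 drops to a single bond.

The forecaster reasoned that the methyl group and the adjacent N3 would support partial positive or radical character at C7. It inferred that C7-N2 would stretch further at the transition state. The forecaster expected N4-C6 to lag at the methine carbon C6. The forecaster pictured a central transition state. On the height of the step, the forecaster argued that the barrier would come from cleaving two carbon-nitrogen single bonds. It reasoned that the developing conjugation would give little assistance until late. It reasoned as well that the second azo bridge and the gain in conjugation would help, and it judged that the barrier would be lower than for a saturated azo bicycle.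

Now the calculation, beginning with the two bonds that break. The optimised cage has a C7-N2 distance of 1.48 Å at the reactant end of the path and an N4-C6 distance of 1.47 Å.

How far do these two stretch at the saddle point? Next comes a C7-N2 distance of 1.84 Å at the transition state. The forecast of 2.15 Å for C7-N2 is 0.31 Å longer than the calculated value. The other breaking bond comes in at an N4-C6 distance of 1.80 Å. The forecast of 1.95 Å for N4-C6 is 0.15 Å longer than the calculated value and counts as a hit. N4-C6 at the transition state, 1.80 Å, is shorter than C7-N2, 1.84 Å.

Distances are one view of the saddle point, and the electrons give another. A definition for what comes next: charges are IAO charges and bond orders are Wiberg bond orders in the IAO basis, at B3LYP-D3(BJ)/def2-SVP. The bond order of C7-N2 at the transition state, 0.53, and that of N4-C6, 0.58, are about the same.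

What does the rest of the bonding look like at that same point? The leaving nitrogen pair carries a bond order of 2.34 for N2-N4 at the transition state. The ring that remains carries a bond order of 1.26 for C7-N3, a bond order of 1.28 for C6-N9 and a bond order of 1.54 for N9-N3.

The leaving pair can also be followed by its charges. It starts with N2 with a charge of -0.11 e at the reactant end of the path and N4 with a charge of -0.12 e. Beside those values stand N2 with a charge of -0.05 e at the transition state and N4 with a charge of -0.06 e.

Where on the path does the saddle point sit? C7-N2 has made 45% of its change in bond order, and N4-C6 has made 41% of its change in bond order. On average the two breaking bonds stand at 43% of their change in bond order. The blind forecast that the transition state would be central holds: the transition state is central.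

How do the two breaking bonds relate to each other? At the transition state, C7-N2 and N4-C6 are about equally far along, with a synchronicity of 0.96 at the transition state. Along the path C7-N2 and N4-C6 change together, and the path runs in one stage.

That leaves the energies. For those, what follows is electronic energy at ωB97M-V/def2-TZVP on geometries from B3LYP-D3(BJ)/def2-SVP in the gas phase wherever nothing else is named, with each barrier counted from the reactant at its lowest located minimum. The step as a whole comes with a reaction energy of -36.9 kcal/mol in electronic energy between the separate, relaxed molecules of the two sides at ωB97M-V/def2-TZVP//B3LYP-D3(BJ)/def2-SVP in the gas phase. The climb to the saddle point comes out as a 12.6 kcal/mol barrier in electronic energy above the reactant at its lowest located minimum at ωB97M-V/def2-TZVP//B3LYP-D3(BJ)/def2-SVP in the gas phase. The blind forecast of 28.0 kcal/mol for the barrier in electronic energy above the reactant at its lowest located minimum at ωB97M-V/def2-TZVP//B3LYP-D3(BJ)/def2-SVP in the gas phase lies 15.4 kcal/mol over the calculated value.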